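`C/[N+:1]([O-:8])=[CH:2]/c1ccc(F)cc1.N#C[C:4]#[C:3]C#N>>C[N:1]1[O:8][C:3](C#N)=[C:4](C#N)[C@@H:2]1c1ccc(F)cc1`

`C/[N+:1]([O-:8])=[CH:2]/c1ccccc1Cl.N#C[C:4]#[C:3]C#N>>C[N:1]1[O:8][C:3](C#N)=[C:4](C#N)[C@H:2]1c1ccccc1Cl`

The pair shown is made of two reactions of a single class: each time, from left to right as drawn, a 1,3-dipolar cycloaddition of a nitrone to an alkyne.

Both members start from the same alkyne, in which C3 and C4 are joined by a triple bond and each carry a cyano group, and both nitrones have a methyl group on N1, a formal positive charge on N1, a formal negative charge on O8 and a double bond between N1 and C2. The left-hand side of each reaction therefore holds two separate molecules, the nitrone and the alkyne. The right-hand side holds one neutral molecule, built on a five-membered ring that runs N1, O8, C3, C4, C2 and back to N1. The right-hand side has two bonds that the left-hand side lacks: C2-C4 and O8-C3 are the new bonds that close the ring. C2-N1 drops to a single bond, and C3-C4, a triple bond on the left, is a double bond on the right. The formal charges on N1 and O8 are gone. The one group that is changed is the aryl group on C2. In the 4-fluorophenyl member, fluorine stands on the ring carbon opposite the one bonded to C2; in the 2-chlorophenyl member, chlorine stands on the ring carbon next to the one bonded to C2. On each side the aryl group sits on C2 itself, an atom whose bonds change, and the halogen lies further off.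

Either member's reaction energy is a difference between the separate, relaxed molecules of the two sides: right-hand side less left-hand side; what is compared throughout is the electronic reaction energy at B3LYP-D3(BJ)/def2-SVP; lower means more negative or less positive, and a lower member is named only where the two differ by more than 1.0 kcal/mol; structures are not part of the comparison: reactants and products are the gas-phase ones in both media. In the gas phase the reaction energy of the 4-fluorophenyl member is -41.9 kcal/mol and that of the 2-chlorophenyl member -42.4 kcal/mol; neither is named as the lower, since 0.5 kcal/mol is too close to call. The 4-fluorophenyl member's reaction energy in a conductor-like polarizable continuum model of acetonitrile amounts to -40.3 kcal/mol, the 2-chlorophenyl member's to -41.7 kcal/mol; the difference comes to 1.4 kcal/mol, and the lower value belongs to the 2-chlorophenyl member. The 2-chlorophenyl member's reaction energy less the 4-fluorophenyl member's equals the energy of an exchange on paper, in which the 2-chlorophenyl member's reaction runs forwards and the 4-fluorophenyl member's backwards. The shifts from the gas phase to the conductor-like model of acetonitrile are +1.6 kcal/mol (the 4-fluorophenyl member) and +0.7 kcal/mol (the 2-chlorophenyl member); the difference between the two changes by 0.9 kcal/mol, from -0.5 kcal/mol to -1.4 kcal/mol. For this class the count runs over 301 pairs, which draw on 307 reactions: by size, reaction energies shift by 5.4 kcal/mol in the median and differences change by 0.4 kcal/mol; eight in ten differences change by no more than 1.0 kcal/mol; for the 193 pairs that can be ranked in the gas phase, the ranking in the conductor-like model of acetonitrile is the same in 174, reversed in none and too close to call in 19; this pair is one of the pairs counted for the class. In the case of one more pair from this class, take the difference as it stands in the gas phase and use that value in the conductor-like model of acetonitrile: eight pairs out of ten stay within 1.0 kcal/mol; of the 193 ranked pairs the ranking survives in 174; a difference changes by 0.4 kcal/mol in the median, a reaction energy on its own shifts by 5.4 kcal/mol: at least twice as much; what is measured is the change of medium, not the error of the continuum model. Carried over unchanged, this pair's difference would be off by 0.9 kcal/mol, within the 1.0 kcal/mol allowed; in the gas phase no lower member can be named, while in the conductor-like model of acetonitrile the 2-chlorophenyl member lies lower.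

How often such an estimate holds was counted on some computed cases of the class; for further cases it may hold less often.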